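`[CH2:3]=[NH+:9][CH2-:2].CC/[CH:8]=[CH:5]/C>>CC[C@H:8]1[CH2:2][NH:9][CH2:3][C@@H:5]1C`

`[CH2:3]=[NH+:9][CH2-:2].CO/[CH:8]=[CH:5]/C>>CO[C@H:8]1[CH2:2][NH:9][CH2:3][C@@H:5]1C`

The pair shown is made of two reactions of a single class: each time, from left to right as drawn, a 1,3-dipolar cycloaddition of an azomethine ylide to an alkene.

One group separates the two reactions: C8 bears an ethyl group in the ethyl member and a methoxy group, attached through its oxygen, in the methoxy member. The left-hand side of each reaction holds two separate molecules: the azomethine ylide, a chain of C3, N9 and C2 with a positive formal charge on N9 and a negative one on C2, and the alkene with its carbons C5 and C8. The right-hand side of each holds one uncharged molecule, a five-membered ring of C8, C2, N9, C3 and C5. That ring has two new bonds, C3-C5 and C2-C8. The double bonds C3-N9 and C5-C8 each drop to a single bond. On each side the changed group sits on C8 itself, an atom whose bonds change: an alkene carbon on the left, a ring carbon on the right.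

What is compared throughout is the electronic reaction energy in the gas phase; lower means further towards the negative; at 1.0 kcal/mol or less apart, two reaction energies are too close to call; both reaction energies are defined alike: the difference between the separate, relaxed molecules of the two sides, with the left-hand side subtracted; the four numbers rest on the structures optimised at B3LYP-D3(BJ)/def2-SVP.

At B3LYP/def2-SVP the ethyl member shows a reaction energy of -57.7 kcal/mol, the methoxy member one of -56.1 kcal/mol; the difference comes to 1.6 kcal/mol, and the lower value belongs to the ethyl member.

The ethyl member's reaction energy at B3LYP-D3(BJ)/def2-SVP amounts to -64.8 kcal/mol, the methoxy member's to -62.5 kcal/mol, so that the ethyl member lies 2.3 kcal/mol lower.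

On paper, the methoxy member's reaction forwards and the ethyl member's backwards add up to an exchange, whose energy is the methoxy member's reaction energy less the ethyl member's.

From B3LYP/def2-SVP to B3LYP-D3(BJ)/def2-SVP, -7.1 kcal/mol is the shift of the ethyl member's reaction energy and -6.4 kcal/mol that of the methoxy member's; the difference between the two changes by 0.7 kcal/mol, from +1.6 kcal/mol to +2.3 kcal/mol.

For 603 counted pairs from 487 reactions of the class, the median shift of a reaction energy is 7.7 kcal/mol in size, the median change of a difference 0.8 kcal/mol; eight in ten differences change by 1.4 kcal/mol or less; a lower member is named at B3LYP/def2-SVP in 487 pairs; at B3LYP-D3(BJ)/def2-SVP that member stays lower in 442, gives way in 2, and the call is too close in 43; this pair was itself counted for the class.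

Given a further pair from this class, take the difference as it stands at B3LYP/def2-SVP and use that value at B3LYP-D3(BJ)/def2-SVP: eight pairs out of ten stay within 1.4 kcal/mol; the ranking is kept in 442 of 487 ranked pairs; single reaction energies are shifted at least twice as much, 7.7 kcal/mol against 0.8 kcal/mol in the median; the 1.4 kcal/mol reflects how the differences scatter, not how accurate either level is.

Carried over unchanged, this pair's difference would be off by 0.7 kcal/mol, within the 1.4 kcal/mol allowed; and the ethyl member keeps the lower reaction energy from B3LYP/def2-SVP to B3LYP-D3(BJ)/def2-SVP.

How often such an estimate holds was counted on some computed cases of the class; for further cases it may hold less often.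

On the same geometries the more reliable ωB97M-V/def2-TZVP gives reaction energies of -71.5 kcal/mol for the ethyl member and -70.7 kcal/mol for the methoxy member. By those values the two reaction energies are too close to rank.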